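`C[c:3]1[n:11][cH:5][cH:2][n:9][n:8]1.CC(=O)O[CH:1]=[CH2:4]`

A methyl group sits on C3 of the azine `C[c:3]1[n:11][cH:5][cH:2][n:9][n:8]1`, and C2, the ring carbon across from C3, carries one hydrogen. The ring neighbours of C3 are N8 and N11; those of C2 are N9 and C5, and C5 also carries one hydrogen. The alkene `CC(=O)O[CH:1]=[CH2:4]` carries an acetate group, bound through its oxygen, on C1, which also bears one hydrogen, while C4 is an unsubstituted methylene end. The whole step is `C[c:3]1[n:11][cH:5][cH:2][n:9][n:8]1.CC(=O)O[CH:1]=[CH2:4]>>CC(=O)O[C@@H:1]1[C@H:2]2[CH:5]=[N:11][C@:3](C)([N:8]=[N:9]2)[CH2:4]1`. The step drawn here, read from left to right, is a Diels-Alder reaction of an azine with an alkene.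

The six-membered ring of the azine holds three nitrogen atoms, N8, N9 and N11, and three carbon atoms, C2, C3 and C5. Two paths lead across it from C3 to C2: one runs through N8 and N9, the other through N11 and C5. Two bonds form, C3-C4 and C2-C1: the methylene end of the alkene joins the methyl-bearing carbon, and the acetate-bearing carbon joins C2. No bond breaks. The alkene bond C4-C1 drops to a single bond. In the azine ring, C3-N8, N9-C2, C3-N11 and C5-C2 each drop to a single bond, while N8-N9 and N11-C5 each rise to a double bond. The product `CC(=O)O[C@H:1]1[CH2:4][C@:3]2(C)[N:11]=[CH:5][C@H:2]1[N:9]=[N:8]2` is a bridged bicycle with C3 and C2 as its bridgeheads. Two new six-membered rings are present in it: C3, C4, C1, C2, N9 and N8 make one; C3, C4, C1, C2, C5 and N11 make the other. C3 now bears the methyl group and C4, and C2 bears its hydrogen and C1.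

On geometries from B3LYP-D3(BJ)/def2-SVP throughout: electronic energies in the gas phase, with barriers from the separated molecules. 26.6 kcal/mol at B3LYP/def2-SVP, 16.8 kcal/mol at B3LYP-D3(BJ)/def2-SVP: this step's barrier moves by -9.8 kcal/mol between the two. Among the 221 steps of its class computed alike the median move is -10.9 kcal/mol; between -12.2 kcal/mol and -9.5 kcal/mol lie eight of ten: this step lies inside that span. Add the class's median to a barrier at B3LYP/def2-SVP: in eight of ten or more of these steps the sum lay within 1.4 kcal/mol of the barrier at B3LYP-D3(BJ)/def2-SVP; on a next step of the class allow for as much. Held against this step: the sum, 15.7 kcal/mol, lies 1.1 kcal/mol from the barrier at B3LYP-D3(BJ)/def2-SVP, 16.8 kcal/mol: inside the allowance.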